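How high is the barrier of the step below, and what does that number mean when one saddle point can be quoted in several ways?

In the step `C[C:6](=[O:9])[CH:1]=[C:8]=[O:10].COCC[CH:2]=[O:5]>>COCC[C@@H:2]1[O:9][C:6](C)=[CH:1][C:8](=[O:10])[O:5]1`, C6 of the first molecule, `C[C:6](=[O:9])[CH:1]=[C:8]=[O:10]`, carries a methyl group and the carbonyl oxygen O9. C6 is bonded to C1, a carbon with one hydrogen, and C1 is double-bonded to the ketene carbon C8, which carries O10. In the second molecule, `COCC[CH:2]=[O:5]`, the aldehyde carbon C2 is double-bonded to O5 and carries a methoxyethyl chain. Two bonds form, O9-C2 and C8-O5. C6-C1 rises to a double bond, while O9-C6, C1-C8 and C2-O5 each drop to a single bond. The product `COCC[C@H]1OC(=O)C=C(C)O1` holds a six-membered ring.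

As drawn, from left to right, this step is a [4+2] cycloaddition of an alpha-oxoketene with a carbonyl compound to a 1,3-dioxin-4-one.

The forecaster reasoned that the ketene carbon C8 is highly electrophilic at the centre of its cumulated system. From the structures one would expect the aldehyde oxygen O5 to reach that carbon with a small distortion penalty. The forecaster reasoned that the methyl group and the remote chain should play a minor part. For the energy of reaction, the forecaster argued that trading two pi bonds for two carbon-oxygen sigma bonds should make the step clearly exothermic. It expected ring formation and the lost aldehyde carbonyl to temper that gain.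

Numbers need a convention: unless something else is named, an energy here is an electronic energy at ωB97M-V/def2-TZVP on geometries from B3LYP-D3(BJ)/def2-SVP in the gas phase, and a barrier is counted from the separated molecules. The calculation gives a 3.5 kcal/mol barrier in electronic energy above the separated molecules at ωB97M-V/def2-TZVP//B3LYP-D3(BJ)/def2-SVP in the gas phase. The blind forecast of 11.0 kcal/mol for the barrier in electronic energy above the separated molecules at ωB97M-V/def2-TZVP//B3LYP-D3(BJ)/def2-SVP in the gas phase lies 7.5 kcal/mol over the calculated value.

The other kinds of energy start from that same saddle point. Zero-point energy is the vibrational energy that a molecule keeps even in its lowest vibrational state. Including it brings a 5.4 kcal/mol barrier in electronic energy with zero-point energy above the separated molecules at ωB97M-V/def2-TZVP//B3LYP-D3(BJ)/def2-SVP in the gas phase. Enthalpy comes next, with a 4.8 kcal/mol barrier in enthalpy above the separated molecules at ωB97M-V/def2-TZVP//B3LYP-D3(BJ)/def2-SVP in the gas phase. The step to free energy gives a 17.9 kcal/mol barrier in free energy (harmonic, 1 atm) above the separated molecules at ωB97M-V/def2-TZVP//B3LYP-D3(BJ)/def2-SVP in the gas phase. Going from electronic energy to free energy (harmonic, 1 atm) at B3LYP-D3(BJ)/def2-SVP in the gas phase raises the barrier, counted from the separated molecules, by 14.4 kcal/mol. Treating the low modes by Grimme's scheme brings a 19.1 kcal/mol barrier in free energy (low modes after Grimme, 1 atm) above the separated molecules at ωB97M-V/def2-TZVP//B3LYP-D3(BJ)/def2-SVP in the gas phase. The standard state is the remaining choice, and the harmonic treatment then comes to a 16.0 kcal/mol barrier in free energy (harmonic, 1 M) above the separated molecules at ωB97M-V/def2-TZVP//B3LYP-D3(BJ)/def2-SVP in the gas phase. The same change of standard state in Grimme's treatment comes to a 17.2 kcal/mol barrier in free energy (low modes after Grimme, 1 M) above the separated molecules at ωB97M-V/def2-TZVP//B3LYP-D3(BJ)/def2-SVP in the gas phase.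

Last comes where the step leads. The path has a reaction energy of -28.1 kcal/mol in electronic energy between the minima at the two ends of the path at ωB97M-V/def2-TZVP//B3LYP-D3(BJ)/def2-SVP in the gas phase. It also carries a reaction energy of -27.1 kcal/mol in electronic energy between the minima at the two ends of the path at B3LYP-D3(BJ)/def2-SVP in the gas phase. The two sides show a reaction energy of -32.5 kcal/mol in electronic energy between the separate, relaxed molecules of the two sides at ωB97M-V/def2-TZVP//B3LYP-D3(BJ)/def2-SVP in the gas phase. The blind forecast of -26.0 kcal/mol for the reaction energy in electronic energy between the separate, relaxed molecules of the two sides at ωB97M-V/def2-TZVP//B3LYP-D3(BJ)/def2-SVP in the gas phase lies 6.5 kcal/mol over the calculated value.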